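Which atoms make up the ring in which the bonds change? The reaction as drawn has to be read before that can be answered: `N#CC[N:9]=[N+:8]=[N-:4].C=CC(=O)[CH:2]=[CH2:6]>>C=CC(=O)[C@H:2]1[N:9](CC#N)[N:8]=[N:4][CH2:6]1`. N9, N8 and N4 are the azide chain, C2 and C6 are the two ends of the alkene, and at the saddle point these five reacting atoms form a ring.

As drawn, from left to right, this step is a 1,3-dipolar cycloaddition of an azide to an alkene.

What has to change along the way? N9 carries the cyanomethyl group, C2 carries the carbonyl group, and C6 is a methylene end. The new bond N9-C2 forms. The new bond N4-C6 forms. C2-C6 drops to a single bond. N9-N8 drops to a single bond. The other double bond on the carbonyl carbon stands as drawn in the product, and so does the cyano group.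

Where do the structures come from? The saddle point and the minima on both sides were optimised at B3LYP-D3(BJ)/def2-SVP, and each other level here is a single point on those geometries. Two questions stay open. How high is the barrier at this saddle point, and how far does that number differ from level to level? How far does the reaction energy differ?

What follows is electronic energy at B3LYP-D3(BJ)/def2-SVP in the gas phase, with each barrier counted from the separated molecules, wherever nothing else is named.

Three of the other levels share one basis set, so take them one functional after another. What does the step to the first of them do? From B3LYP-D3(BJ)/def2-SVP to M06-2X/def2-TZVP//B3LYP-D3(BJ)/def2-SVP the barrier, counted from the separated molecules, rises by 8.6 kcal/mol; both barriers are in electronic energy in the gas phase. A sceptic asks the same of the second: from B3LYP-D3(BJ)/def2-SVP to PBE0-D3(BJ)/def2-TZVP//B3LYP-D3(BJ)/def2-SVP the barrier, counted from the separated molecules, rises by 2.8 kcal/mol; both barriers are in electronic energy in the gas phase. The third of these levels still has to be checked, and in the calculation from B3LYP-D3(BJ)/def2-SVP to ωB97M-V/def2-TZVP//B3LYP-D3(BJ)/def2-SVP the barrier, counted from the separated molecules, rises by 6.6 kcal/mol; both barriers are in electronic energy in the gas phase. Then comes one functional at two basis sets: from B3LYP-D3(BJ)/def2-SVP to ωB97X-D/6-311+G(d,p)//B3LYP-D3(BJ)/def2-SVP the barrier, counted from the separated molecules, rises by 5.6 kcal/mol; both barriers are in electronic energy in the gas phase. For the remaining basis set of that pair, from B3LYP-D3(BJ)/def2-SVP to ωB97X-D/def2-SVP//B3LYP-D3(BJ)/def2-SVP the barrier, counted from the separated molecules, rises by 4.5 kcal/mol; both barriers are in electronic energy in the gas phase.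

Shifts alone leave the barriers themselves unstated, so what is the height at each level? Level after level on the same structures (the saddle point and the minima on both sides, from B3LYP-D3(BJ)/def2-SVP), the barrier in electronic energy above the separated molecules in the gas phase reads 9.1 kcal/mol at B3LYP-D3(BJ)/def2-SVP, 17.7 kcal/mol at M06-2X/def2-TZVP, 11.9 kcal/mol at PBE0-D3(BJ)/def2-TZVP, 15.7 kcal/mol at ωB97M-V/def2-TZVP, 14.7 kcal/mol at ωB97X-D/6-311+G(d,p) and 13.6 kcal/mol at ωB97X-D/def2-SVP.

Now the other end of the path, and the same question for it. At the level of the geometry, the calculation finds a reaction energy of -29.1 kcal/mol at B3LYP-D3(BJ)/def2-SVP in the gas phase, in electronic energy, between the separate, relaxed molecules of the two sides. The three levels that share one basis set come next, beginning with a reaction energy of -29.3 kcal/mol at M06-2X/def2-TZVP//B3LYP-D3(BJ)/def2-SVP in the gas phase, in electronic energy, between the separate, relaxed molecules of the two sides. After it stands a reaction energy of -32.6 kcal/mol at PBE0-D3(BJ)/def2-TZVP//B3LYP-D3(BJ)/def2-SVP in the gas phase, in electronic energy, between the separate, relaxed molecules of the two sides. The third of them has a reaction energy of -32.2 kcal/mol at ωB97M-V/def2-TZVP//B3LYP-D3(BJ)/def2-SVP in the gas phase, in electronic energy, between the separate, relaxed molecules of the two sides. The one functional at two basis sets remains, with a reaction energy of -33.0 kcal/mol at ωB97X-D/6-311+G(d,p)//B3LYP-D3(BJ)/def2-SVP in the gas phase, in electronic energy, between the separate, relaxed molecules of the two sides. Its other basis set brings a reaction energy of -36.0 kcal/mol at ωB97X-D/def2-SVP//B3LYP-D3(BJ)/def2-SVP in the gas phase, in electronic energy, between the separate, relaxed molecules of the two sides.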